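Let us begin with what the forecaster could see, and what it could not. It had the structures, the bonds that change, the level, the medium and the question; it had no number from the calculation. So we write the step on the board as it had it: `C[S:9]Cc1cccc(F)c1.N#C[CH2:1][Br:4]>>C[S@+:9](Cc1cccc(F)c1)[CH2:1]C#N.[Br-:4]`

The step drawn here, read from left to right, is a bimolecular alkylation of a sulfide by an alkyl halide to a sulfonium salt. Partner A is `C[S:9]Cc1cccc(F)c1`, which bears S9, and partner B is `N#C[CH2:1][Br:4]`, which bears C1 and Br4.

Let us read the drawing first. S9 carries a methyl group and a benzyl group, and the ring of that benzyl group has a fluorine in the meta position. C1 is a methylene carbon that bears the cyano group and Br4. In this step S9-C1 forms and C1-Br4 breaks. Two neutral molecules go in, and a sulfonium cation and a bromide anion come out.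

Now we retell the forecaster's reasoning. The forecaster reasoned that the cyano group beside C1 should stabilise the transition state through its pi system. The forecaster judged that the hydrogens on C1 should leave the carbon open to attack. It thought that bromide should be a good leaving group on a long, soft bond that should stretch easily. It reasoned that the sulfur lone pair should stay available and that soft sulfur should match a soft carbon. The forecaster concluded that the barrier should lie under that of an unactivated alkyl bromide. It reasoned that the cyano group and the good leaving group should keep the transition state central. The forecaster expected C1-Br4 to be stretched at the transition state; it expected S9-C1 to stand longer than a normal sulfonium carbon-sulfur bond.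

Now we turn to the calculation, and we take the path as a whole. The path has a single stage.

Its saddle point carries a single imaginary frequency of 414i cm-1. Of the stretching of the two forming and breaking bonds in the imaginary mode, S9-C1 makes up 53%, and of the stretching of the two forming and breaking bonds in the imaginary mode, C1-Br4 makes up 47%. The optimised structure has an angle S9-C1-Br4 of 171° at the transition state.

Next we put the distances on the board. Two of them belong to the new bond: an S9-C1 distance of 1.83 Å at the product end of the path and an S9-C1 distance of 2.46 Å at the transition state. The forecast of 2.35 Å for S9-C1 is 0.11 Å shorter than the calculated value and counts as a hit.

The leaving bond starts from a C1-Br4 distance of 1.98 Å at the reactant end of the path and reaches a C1-Br4 distance of 2.52 Å at the transition state. The forecast of 2.45 Å for C1-Br4 is 0.07 Å shorter than the calculated value and counts as a hit.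

How far have the two bonds come at the saddle point? By bond order is meant the Wiberg bond order in the IAO basis, by charge the IAO charge, at B3LYP-D3(BJ)/ma-def2-SVP (with p functions on hydrogen). We write down an S9-C1 bond order of 0.39 at the transition state and a C1-Br4 bond order of 0.43. S9-C1 stands at 41% of its change in bond order, and C1-Br4 stands at 56% of its change in bond order. On average the two forming and breaking bonds stand at 48% of their change in bond order, and the calculation adds a synchronicity of 0.84 at the transition state. The blind forecast that the transition state would be central holds: the transition state is central.

What has the charge done meanwhile? We follow each reacting atom in turn. S9 carries a charge of 0.05 e on S9 at the reactant end of the path and then a charge of 0.34 e on S9 at the transition state. C1 carries a charge of -0.30 e on C1 at the reactant end of the path and then a charge of -0.22 e on C1 at the transition state. Br4 carries a charge of -0.04 e on Br4 at the reactant end of the path and then a charge of -0.55 e on Br4 at the transition state. Between the molecules, partner A has given up 0.43 e of charge at the transition state, and partner B has taken up 0.43 e of charge at the transition state.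

That leaves the energy. What follows is electronic energy at ωB97M-V/def2-TZVP on geometries from B3LYP-D3(BJ)/ma-def2-SVP (with p functions on hydrogen) in a conductor-like polarizable continuum model of acetonitrile wherever nothing else is named, with each barrier counted from the separated molecules; the geometries were optimised in that medium too.

Across the whole step we have a -2.1 kcal/mol reaction energy in electronic energy between the separate, relaxed molecules of the two sides at ωB97M-V/def2-TZVP//B3LYP-D3(BJ)/ma-def2-SVP (with p functions on hydrogen) in a conductor-like polarizable continuum model of acetonitrile.

What does it cost to reach the saddle point? The 0.4 kcal/mol of electronic energy to distort partner A, the 25.5 kcal/mol of electronic energy to distort partner B and the electronic interaction energy of -16.1 kcal/mol between them add up to the barrier of 9.8 kcal/mol in electronic energy above the separated molecules at B3LYP-D3(BJ)/ma-def2-SVP (with p functions on hydrogen) in a conductor-like polarizable continuum model of acetonitrile. The electronic distortion energy of partner B at B3LYP-D3(BJ)/ma-def2-SVP (with p functions on hydrogen) in a conductor-like polarizable continuum model of acetonitrile, 25.5 kcal/mol, is larger than that of partner A, 0.4 kcal/mol.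

For the climb itself, the computed figure is a 19.2 kcal/mol barrier in electronic energy above the separated molecules at ωB97M-V/def2-TZVP//B3LYP-D3(BJ)/ma-def2-SVP (with p functions on hydrogen) in a conductor-like polarizable continuum model of acetonitrile. The blind forecast of 15.0 kcal/mol for the barrier in electronic energy above the separated molecules at ωB97M-V/def2-TZVP//B3LYP-D3(BJ)/ma-def2-SVP (with p functions on hydrogen) in a conductor-like polarizable continuum model of acetonitrile lies 4.2 kcal/mol under the calculated value.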